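Student: How high is the climb for this step, and what does its saddle point look like?

Tutor: Let us begin with what the forecaster could see, and what it could not. It had the structures, the bonds that change, the level, the medium and the question. It had no number from the calculation, so everything it said came from reading the drawing.

Here is the step as drawn: `C=C/C(C)=[C:4](/[NH2+:7]c1ccc(Cl)cc1)[O-:1].[OH2:6]>>C=C/C(C)=[C:4](/[NH:7]c1ccc(Cl)cc1)[OH:1].[OH2:6]`. As drawn, from left to right, this step is a proton transfer step of an addition of a nitrogen nucleophile to a heterocumulene (the proton moves in the zwitterion over one relay molecule). Partner A is `C=C/C(C)=[C:4](\[O-:1])[NH2+:7]c1ccc(Cl)cc1`, which bears O1, C4, N7 and H7, and partner B is `[OH2:6]`, which bears O6 and H6.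

Read the left side slowly. C4 carries O1, drawn with a negative charge, and N7, drawn with a positive charge and bearing H7 and a para-chlorophenyl ring. The water holds H6 on O6. On the right, O1 holds the former H6, N7 is neutral, and the water holds the former H7 on O6. Two bonds form and two break: H7-O6 and O1-H6 form, while H7-N7 and O6-H6 break.

From those structures the forecaster reasoned that the two charged sites could not reach each other directly. It reasoned that the water would bridge them by taking H7 from N7 and handing H6 to O1. The forecaster thought the electronic cost of such a relay should be small because N7 would be a good proton donor and O1 a strong proton acceptor. The forecaster argued that the para-chlorophenyl group should make the proton on N7 more acidic. The forecaster expected the charge to drain through C4 as the protons moved. It reasoned that bringing the water onto partner A should carry an entropic penalty. A free energy counted from the separated molecules would hold that penalty on top of the electronic cost.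

On the geometry, the forecaster expected the strongly basic O1 to pull H6 slightly ahead of the arrival of H7 on O6. H6 should then sit close to midway between O6 and O1 and slightly toward O1. H7 should stay somewhat nearer N7 than O6. The forecaster judged partner A to be the high-energy side of a step running downhill. It concluded that the transition state should be central with the forming bonds still elongated.

Now we can turn to the calculation, beginning with the height of the climb. Unless something else is named, an energy here is a free energy (low modes after Grimme, 1 M) at M06-2X/def2-TZVP on geometries from B3LYP-D3(BJ)/ma-def2-SVP (with p functions on hydrogen) in a conductor-like polarizable continuum model of water, and a barrier is counted from the separated molecules; the geometries were optimised in that medium too. With the saddle point and the minima on both sides kept as optimised at B3LYP-D3(BJ)/ma-def2-SVP (with p functions on hydrogen), the barrier in free energy (low modes after Grimme, 1 M) above the separated molecules in a conductor-like polarizable continuum model of water comes to 5.5 kcal/mol at B3LYP-D3(BJ)/ma-def2-SVP (with p functions on hydrogen), 4.0 kcal/mol at PBE0-D3(BJ)/def2-TZVP, 6.7 kcal/mol at ωB97M-V/def2-TZVP, 8.3 kcal/mol at ωB97X-D/def2-TZVP and 5.6 kcal/mol at M06-2X/def2-TZVP. The blind forecast of 8.0 kcal/mol for the barrier in free energy (low modes after Grimme, 1 M) above the separated molecules at M06-2X/def2-TZVP//B3LYP-D3(BJ)/ma-def2-SVP (with p functions on hydrogen) in a conductor-like polarizable continuum model of water lies 2.4 kcal/mol over the calculated value.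

Two electronic terms describe the same saddle point. The electronic distortion energy of partner A at B3LYP-D3(BJ)/ma-def2-SVP (with p functions on hydrogen) in a conductor-like polarizable continuum model of water, 20.1 kcal/mol, is larger than that of partner B, 15.6 kcal/mol. Opposite them stands an electronic interaction energy of -36.0 kcal/mol between the two distorted partners at the transition state at B3LYP-D3(BJ)/ma-def2-SVP (with p functions on hydrogen) in a conductor-like polarizable continuum model of water. For the step as a whole there is a reaction energy in free energy (low modes after Grimme, 1 M) between the separate, relaxed molecules of the two sides at M06-2X/def2-TZVP//B3LYP-D3(BJ)/ma-def2-SVP (with p functions on hydrogen) in a conductor-like polarizable continuum model of water that comes to -14.8 kcal/mol.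

Next comes the shape of the saddle point, taken one bond at a time. The optimised structure has a single imaginary frequency of 1457i cm-1. Compare H7-O6 at 0.97 Å at the product end of the path with H7-O6 at 1.25 Å at the transition state. The forecast of 1.30 Å for H7-O6 is 0.05 Å longer than the calculated value and counts as a hit. On the O1 side stand O1-H6 at 0.99 Å at the product end of the path and O1-H6 at 1.27 Å at the transition state. For this oxygen, the forecast of 1.20 Å for O1-H6 is 0.07 Å shorter than the calculated value and counts as a hit. The breaking bond on N7 shows H7-N7 at 1.05 Å at the reactant end of the path and H7-N7 at 1.27 Å at the transition state. The breaking bond on O6 has O6-H6 at 0.99 Å at the reactant end of the path and O6-H6 at 1.16 Å at the transition state. H6 thus sits nearer O6 than O1 at the saddle point, so the guess that it would lie slightly toward O1 does not hold.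

Lengths alone leave one question open, and that is how far the bonds have come. By bond order is meant the Wiberg bond order in the IAO basis, by charge the IAO charge, at B3LYP-D3(BJ)/ma-def2-SVP (with p functions on hydrogen). The oxygen of partner A shows O1 with a charge of -0.61 e at the reactant end of the path and O1 with a charge of -0.58 e at the transition state. The water oxygen shows O6 with a charge of -0.74 e at the reactant end of the path and O6 with a charge of -0.69 e at the transition state. Among the bonds, the bond order of H7-O6 at the transition state, 0.41, and that of O1-H6, 0.39, are about the same. On the breaking side, the bond order of H7-N7 at the transition state, 0.47, and that of O6-H6, 0.49, are about the same. Next to them stands C4-O1 with a bond order of 1.24 at the transition state. Along the path the bonds change in one stage, and the four forming and breaking bonds have made 42% of their change in bond order on average at the transition state. The blind forecast that the transition state would be central holds: this is a central transition state.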